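What stands at the reacting atoms? The drawn reaction is `C1CC12[CH:4]=[CH:9][CH:3]=[CH:5]2.CCOC[CH:2]=[O:1]>>CCOC[C@@H:2]1[C@H:4]2C3(CC3)[C@H:5]([CH:3]=[CH:9]2)[O:1]1`. C4 and C5 are the two ends of the ring diene, and each is bonded to the spiro carbon that also belongs to the cyclopropane ring. C2 and O1 are the aldehyde carbonyl, and C2 carries a methylene that bears the ethoxy group. Two bonds form, C4-C2 and C5-O1. C2-O1 drops to a single bond, C4-C9 and C3-C5 drop to single bonds, and C9-C3 rises to a double bond. At the transition state the reacting atoms form a ring of six atoms, and the shape is endo.

The step drawn here, read from left to right, is a hetero-Diels-Alder reaction of a diene with a heterodienophile.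

How high should the climb be? The forecaster reasoned that an aldehyde without a conjugated acceptor would be a weak partner. It expected only slight help from the ether oxygen near C2. The forecaster argued that a diene locked in its ring should keep the barrier below that of an open-chain diene. It expected a barrier somewhat above that of a simple alkene with this diene. The forecaster expected the exchange of two pi bonds for two new sigma bonds to be moderately downhill. It reasoned that the strong carbonyl pi bond and the bridged ring of the product should keep the gain below that of an all-carbon reaction.

Which energy, though, and counted from where? Here the level is ωB97M-V/def2-TZVP//B3LYP-D3(BJ)/def2-SVP in the gas phase, energies are told in electronic energy and a barrier is measured from the separated molecules, save where something else is named. The calculation arrives at a 20.7 kcal/mol barrier above the separated molecules, in electronic energy at ωB97M-V/def2-TZVP//B3LYP-D3(BJ)/def2-SVP in the gas phase. The blind forecast of 24.0 kcal/mol for the barrier in electronic energy above the separated molecules at ωB97M-V/def2-TZVP//B3LYP-D3(BJ)/def2-SVP in the gas phase was 3.3 kcal/mol too high.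

Is bare electronic energy the whole story? Zero-point energy is the vibrational energy that a molecule retains even in its lowest state. Counting it yields a 23.0 kcal/mol barrier above the separated molecules, in electronic energy with zero-point energy at ωB97M-V/def2-TZVP//B3LYP-D3(BJ)/def2-SVP in the gas phase. Enthalpy comes next, with a 22.0 kcal/mol barrier above the separated molecules, in enthalpy at ωB97M-V/def2-TZVP//B3LYP-D3(BJ)/def2-SVP in the gas phase. What does free energy make of the same saddle point? Here the figure is a 36.2 kcal/mol barrier above the separated molecules, in free energy (harmonic, 1 atm) at ωB97M-V/def2-TZVP//B3LYP-D3(BJ)/def2-SVP in the gas phase. Does the handling of the low modes matter? That treatment brings a 36.8 kcal/mol barrier above the separated molecules, in free energy (low modes after Grimme, 1 atm) at ωB97M-V/def2-TZVP//B3LYP-D3(BJ)/def2-SVP in the gas phase. And the standard state? The harmonic treatment then stands at a 34.3 kcal/mol barrier above the separated molecules, in free energy (harmonic, 1 M) at ωB97M-V/def2-TZVP//B3LYP-D3(BJ)/def2-SVP in the gas phase, and the other at a 34.9 kcal/mol barrier above the separated molecules, in free energy (low modes after Grimme, 1 M) at ωB97M-V/def2-TZVP//B3LYP-D3(BJ)/def2-SVP in the gas phase.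

Does the method matter as well, on unchanged geometries? The barrier in electronic energy above the separated molecules in the gas phase, always with the saddle point and the minima on both sides as optimised at B3LYP-D3(BJ)/def2-SVP, comes to 16.7 kcal/mol at B3LYP-D3(BJ)/def2-SVP, 24.6 kcal/mol at B3LYP/6-31G(d), 22.2 kcal/mol at M06-2X/def2-TZVP, 21.6 kcal/mol at ωB97X-D/6-311+G(d,p) and 20.7 kcal/mol at ωB97M-V/def2-TZVP. How far does each stand from the level that made the geometries? With B3LYP-D3(BJ)/def2-SVP as the reference, B3LYP/6-31G(d)//B3LYP-D3(BJ)/def2-SVP gives a barrier, counted from the separated molecules, that is 7.9 kcal/mol higher, in electronic energy in the gas phase. With B3LYP-D3(BJ)/def2-SVP as the reference, M06-2X/def2-TZVP//B3LYP-D3(BJ)/def2-SVP gives a barrier, counted from the separated molecules, that is 5.5 kcal/mol higher, in electronic energy in the gas phase. With B3LYP-D3(BJ)/def2-SVP as the reference, ωB97X-D/6-311+G(d,p)//B3LYP-D3(BJ)/def2-SVP gives a barrier, counted from the separated molecules, that is 4.9 kcal/mol higher, in electronic energy in the gas phase.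

What of a surrounding medium? Going from the gas phase to a conductor-like polarizable continuum model of toluene at B3LYP-D3(BJ)/def2-SVP, in electronic energy, moves the barrier, counted from the separated molecules, by 0.4 kcal/mol: the two values count as about the same; going from the gas phase to the SMD (solvation model based on density) continuum model of toluene at B3LYP-D3(BJ)/def2-SVP, in electronic energy, raises the barrier, counted from the separated molecules, by 1.6 kcal/mol. Going from the gas phase to a conductor-like polarizable continuum model of acetonitrile at B3LYP-D3(BJ)/def2-SVP, in electronic energy, moves the barrier, counted from the separated molecules, by 0.6 kcal/mol: the two values count as about the same; going from the gas phase to the SMD (solvation model based on density) continuum model of acetonitrile at B3LYP-D3(BJ)/def2-SVP, in electronic energy, raises the barrier, counted from the separated molecules, by 1.9 kcal/mol.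

Where does the step lead? The path has a reaction energy of -3.2 kcal/mol between the minima at the two ends of the path, in electronic energy at ωB97M-V/def2-TZVP//B3LYP-D3(BJ)/def2-SVP in the gas phase. The calculation also has a reaction energy of -9.8 kcal/mol between the separate, relaxed molecules of the two sides, in electronic energy at ωB97M-V/def2-TZVP//B3LYP-D3(BJ)/def2-SVP in the gas phase. The blind forecast of -13.0 kcal/mol for the reaction energy in electronic energy between the separate, relaxed molecules of the two sides at ωB97M-V/def2-TZVP//B3LYP-D3(BJ)/def2-SVP in the gas phase was 3.2 kcal/mol too low.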